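I begin with the drawing. The trimethylsilyl member is `CN1[CH2:3][C:7]([Si](C)(C)C)=[C:4](C)[CH2:6]1>>Cn1[cH:3][c:7]([Si](C)(C)C)[c:4](C)[cH:6]1.[H][H]`. The isopropyl member starts from `C[C:4]1=[C:7](C(C)C)[CH2:3]N(C)[CH2:6]1`. I compare the two reactants and find one difference: the group on C7. The ring has five atoms. The nitrogen carries a methyl group and sits between C6 and C3. C6 holds H6 and C3 holds H3. C4 carries a methyl group and is bonded to C6. C7 is bonded to C3 and carries the group that varies. I write down the bonds as drawn. H3-H6 forms. H3-C3 breaks. C6-H6 breaks. C3-C7 gains double-bond character, C4-C6 gains double-bond character, and C7-C4 drops to a single bond. C7 holds no leaving hydrogen. The varied group therefore stands next to a reacting atom, C3, and on no atom that loses a hydrogen. I commit to that reading.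

The forecaster reasoned that a spectator carbon would pass its influence on only through the forming ring. It expected the isopropyl group to act on reactant and transition state alike. It thought the trimethylsilyl group would both give electrons to the ring and accept them. The forecaster concluded that this group should favour the delocalized transition state over the localized alkene of the reactant. It expected the trimethylsilyl member to have the lower barrier, and it guessed a figure for the gap.

Now the energies. The level is ωB97M-V/def2-TZVP//B3LYP-D3(BJ)/def2-SVP in the gas phase and the energies are given in electronic energy, unless something else is named; a barrier is counted from the reactant at its lowest located minimum. The blind forecast that the trimethylsilyl member would have the lower barrier holds: the barrier in electronic energy above the reactant at its lowest located minimum at ωB97M-V/def2-TZVP//B3LYP-D3(BJ)/def2-SVP in the gas phase for the isopropyl member, 48.9 kcal/mol, is higher than that for the trimethylsilyl member, 47.0 kcal/mol. Now the size of the gap. The blind forecast of 1.5 kcal/mol for the gap by which the trimethylsilyl member would lie below the other, both barriers taken in electronic energy above the reactant at its lowest located minimum at ωB97M-V/def2-TZVP//B3LYP-D3(BJ)/def2-SVP in the gas phase, came out 0.4 kcal/mol too small, which counts as a hit. In the calculation, the barrier in electronic energy above the reactant at its lowest located minimum at ωB97M-V/def2-TZVP//B3LYP-D3(BJ)/def2-SVP in the gas phase of the trimethylsilyl member lies 1.9 kcal/mol below that of the isopropyl member.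

I move on to the two transition states. Bond orders are Wiberg bond orders in the IAO basis and charges are IAO charges, at B3LYP-D3(BJ)/def2-SVP. The group stands on C7, beside C3. The next bond I ask about is H3-C3, and I set C6-H6 beside it. At the transition state of the isopropyl member, H3-C3 and C6-H6 are about equally far along. At the transition state of the trimethylsilyl member, C6-H6 and H3-C3 are about equally far along. Next I place each saddle point on its path. The transition state is central in both members. I go through the progress, the atoms and the evenness of the change. The two members are about the same in the mean share of their change in bond order that the three forming and breaking bonds have made, the charge on H3, the charge on C3, the charge on C6, the charge on H6 and the synchronicity, all at the transition state.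

Where does the step end? The reaction energy in electronic energy between the separate, relaxed molecules of the two sides at ωB97M-V/def2-TZVP//B3LYP-D3(BJ)/def2-SVP in the gas phase for the isopropyl member, 8.7 kcal/mol, is higher than that for the trimethylsilyl member, 5.7 kcal/mol.

One last check on the barriers, with the functional of the geometries. The barrier in electronic energy above the reactant at its lowest located minimum at B3LYP-D3(BJ)/def2-SVP in the gas phase for the trimethylsilyl member, 44.8 kcal/mol, is lower than that for the isopropyl member, 46.3 kcal/mol.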